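Two hydrogens changing hands inside one closed loop: that is what the forecaster pictured on seeing `[CH3:5][CH2:8]C=O` next to `[CH2:2]=[CH:3]C`. The drawn structures fix the bookkeeping. H5 sits on C5 and H8 sits on C8, the carbon next to the aldehyde group. In the products both hydrogens are found on the former alkene, the former H5 on the terminal carbon C2 and the former H8 on C3, which carries the methyl group. What remains of the aldehyde is `[CH2:5]=[CH:8]C=O`, and the alkene has become `C[CH2:3][CH3:2]`. The reacting atoms H5, C2, C3, H8, C8 and C5 close a ring of six.

The forecaster reasoned that such an exchange should be costly, because two strong bonds from carbon to hydrogen would have to stretch before anything is paid back. It thought that the aldehyde group would help by loosening H8, and that the developing double bond would gain conjugation with that group. On the barrier the forecaster expected a value that would be high without being extreme. The forecaster judged the overall exchange to be roughly thermoneutral, so it expected a transition state near the middle of the path. For the two new bonds the forecaster argued that C3 would be the more substituted acceptor, so H8 should arrive there somewhat after H5 reaches C2. The forecaster therefore expected C3-H8 to be the more stretched of the two new bonds at the saddle point.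

Now to the calculation, and names come before numbers: partner A is `[CH3:5][CH2:8]C=O`, which bears H5, C5, H8 and C8, and partner B is `[CH2:2]=[CH:3]C`, which bears C2 and C3. Geometry is the natural place to start. At the methyl-bearing carbon the optimised saddle point has C3-H8 measuring 1.28 Å at the transition state. The forecast of 1.48 Å for C3-H8 is 0.20 Å longer than the calculated value. At the terminal carbon the same structure shows C2-H5 measuring 1.50 Å. For this second contact, the forecast of 1.42 Å for C2-H5 is 0.08 Å shorter than the calculated value and counts as a hit. The guess that H8 would lag, leaving C3-H8 the more stretched new bond, does not hold: C3-H8 is shorter than C2-H5. On the side of the bonds that are given up, H5-C5 at the transition state, 1.26 Å, is shorter than H8-C8, 1.51 Å.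

Lengths are one measure of how far the hydrogens have travelled, and bond orders are another. As a convention for what comes next, the charges are IAO charges and the bond orders are of Wiberg's kind, in the IAO basis, at B3LYP-D3(BJ)/def2-SVP. For the hydrogen that started next to the aldehyde group, H8-C8 has covered 63% of the way to its product bond order at the transition state, and C3-H8 has covered 59% of the way to its product bond order. For the other hydrogen, H5-C5 has covered 37% of the way to its product bond order, and C2-H5 has covered 37% of the way to its product bond order. Over the whole set, on average the four forming and breaking bonds stand at 49% of their change in bond order. As to where the saddle point lies on the path, the blind forecast that the transition state would be central holds: the saddle point is central.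

What is left is the price of getting there. For the energies, the level is ωB97M-V/def2-TZVP//B3LYP-D3(BJ)/def2-SVP in the gas phase and the energies are given in electronic energy, unless something else is named; a barrier is counted from the separated molecules. A look at the two molecules separately comes before the barrier itself: the electronic distortion energy of partner B at B3LYP-D3(BJ)/def2-SVP in the gas phase, 16.0 kcal/mol, is smaller than that of partner A, 50.4 kcal/mol. Between the bent fragments the calculation finds an electronic interaction energy of -29.5 kcal/mol between the two distorted partners at the transition state at B3LYP-D3(BJ)/def2-SVP in the gas phase. The climb that the verdict refers to comes out as a barrier of 47.2 kcal/mol in electronic energy above the separated molecules at ωB97M-V/def2-TZVP//B3LYP-D3(BJ)/def2-SVP in the gas phase. The blind forecast of 48.0 kcal/mol for the barrier in electronic energy above the separated molecules at ωB97M-V/def2-TZVP//B3LYP-D3(BJ)/def2-SVP in the gas phase lies 0.8 kcal/mol over the calculated value and counts as a hit.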